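`C[CH:6](C)[N:4]=[CH2:9]`

Two methyl groups and the hydrogen H6 sit on C6, and N4 stands next to C6; C9, on the other side of N4, bears H9 and one further hydrogen. The step as drawn is `C[CH:6](C)[N:4]=[CH2:9]>>C[C:6](C)=[N+:4]=[CH-:9].[H][H]`.

A hydrogen-hydrogen bond forms, two carbon-hydrogen bonds break and a carbon-nitrogen single bond becomes a double bond: this step and the other members of its class, steps that start from one molecule, taken from two public data sets and computed anew, share this pattern of bonds. In the steps of one class the same bonds change and the same ones share an atom; the members have at most 7 non-hydrogen atoms.

What is the reactant? It is a single neutral imine, `[CH2:9]=[N:4][CH:6](C)C`, an open chain with no ring and no formal charge. N4 has a single bond to C6 and a double bond to C9, and it carries no hydrogen of its own. The chain of reacting heavy atoms runs from the branched carbon C6 through N4 to the methylene end C9.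

Where do the two reacting hydrogens stand? H6 is the one hydrogen on C6, and H9 is one of the two on C9. Their carbons are the two neighbours of the same nitrogen, N4.

Which bonds change? C6-H6 breaks and C9-H9 breaks. H6 and H9 end up joined to each other: the new bond H9-H6 forms, and this pair leaves as molecular hydrogen, `[H][H]`. C6-N4 rises to a double bond.

What is new in the other product? In `[CH-:9]=[N+:4]=[C:6](C)C`, N4 has double bonds to both carbons and bears a formal positive charge. C6 now bears only carbon and nitrogen, and C9 bears one hydrogen and a formal negative charge.

The two barriers are taken from the minimum at the reactant end of the path; one level serves throughout, B3LYP-D3(BJ)/def2-SVP, for geometries and harmonic frequencies too; free energies are for an ideal gas at 1 atm, 298.15 K; in this class one molecule passes through the saddle point. Zero-point energy, thermal enthalpy and entropy all change on the way up; the first two changes, and minus the temperature times the third, make the electronic barrier a free energy of activation. In free energy the barrier of this step reads 63.7 kcal/mol, in electronic energy 69.4 kcal/mol: they differ by the correction, -5.7 kcal/mol. 40 steps counted for the class: a median correction of -5.8 kcal/mol, four in five between -6.7 kcal/mol and -4.6 kcal/mol; this step's correction lies inside that range. With 5.8 kcal/mol taken off, the electronic barrier met the barrier in free energy within 1.2 kcal/mol in at least four of five counted steps; the same serves for a further step of the class. Checked on this step itself: 63.6 kcal/mol from the rule, 63.7 kcal/mol from the calculation, a distance of 0.1 kcal/mol, inside the margin.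

How often such an estimate holds was counted on some computed cases of the class; for further cases it may hold less often.

B3LYP-D3(BJ)/def2-SVP puts this step's electronic barrier too low: on the same geometries ωB97M-V/def2-TZVP gives 76.8 kcal/mol.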